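What happens to the bonds in the step `C=[C:4]([CH:2]=[CH2:6])[C:9]1([NH2:8])CN1>>C=[C:4]=[CH:2][CH3:6].[H]/[N:8]=[C:9]1/CN1`, and what is its barrier?

The bonds change in a ring of six reacting atoms at the saddle point: C6, H8, N8, C9, C4 and C2. In this step a carbon-hydrogen bond forms, a carbon-carbon bond breaks, a hydrogen-nitrogen bond breaks, a carbon-carbon single bond becomes a double bond, a carbon-nitrogen single bond becomes a double bond and a carbon-carbon double bond becomes a single bond; the steps of its class, steps that start from one molecule, taken from two public data sets and computed anew, all share this pattern of bonds between the same elements. In the steps of one class the same bonds change and the same ones share an atom; the members have at most 10 non-hydrogen atoms.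

The reactant is built on a three-membered ring of two carbons and one nitrogen. The ring carbon C9 carries two substituents beyond its ring bonds. One is an amino group, whose nitrogen N8 bears two hydrogens, H8 among them. The other is a conjugated diene, attached through C4. C4 bears a terminal methylene group by a double bond and is joined to C2 by a single bond. C2 bears one hydrogen and a double bond to C6, a methylene end. In the step, N8-H8 breaks and C9-C4 breaks. C6-H8 forms, and C2-C6 drops to a single bond. C2-C4 rises to a double bond, and C9-N8 rises to a double bond. Two molecules result: an allene, whose C4 bears two double bonds and whose C6 is now a methyl group, and a three-membered ring with an imine at C9, whose N8 bears one hydrogen.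

In this class one molecule passes through the saddle point; level, geometries and harmonic frequencies: B3LYP-D3(BJ)/def2-SVP, gas phase; both barriers count from the minimum at the reactant end of the path. No vibration is ever at rest; what all of them keep at absolute zero is the zero-point energy, and its change enters the barrier. The electronic barrier of this step, 67.3 kcal/mol, becomes 62.1 kcal/mol with zero-point energy: the correction amounts to -5.2 kcal/mol. -4.6 kcal/mol is the median correction over 44 of the class's steps, and -5.4 kcal/mol to -3.5 kcal/mol holds four in five of them; the step told here lies inside that range. With 4.6 kcal/mol taken off, the electronic barrier met the barrier with zero-point energy within 1.1 kcal/mol in at least four of five counted steps; the same serves for a further step of the class. Tried on this step: 67.3 kcal/mol with 4.6 kcal/mol taken off comes to 62.7 kcal/mol; the calculation gives 62.1 kcal/mol: 0.6 kcal/mol off, inside the margin.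

How often such an estimate holds was counted on some computed cases of the class; for further cases it may hold less often.

On the same geometries the more reliable ωB97M-V/def2-TZVP gives this step an electronic barrier of 74.9 kcal/mol.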